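`CCC[CH2:3][OH:1].COC(=O)OC[CH:2]=[O:8]>>CCC[CH:3]=[O:1].COC(=O)OC[CH2:2][OH:8]`

`CCC[CH2:3][OH:1].CCOC[CH:2]=[O:8]>>CCC[CH:3]=[O:1].CCOC[CH2:2][OH:8]`

The two reactions drawn here belong to one class: read from left to right, each is an uncatalysed transfer of two hydrogens from an alcohol to a carbonyl group.

The single change between the two structures lies on the aldehyde: the methoxycarbonyloxy member carries a methoxycarbonyloxy group where the ethoxy member carries an ethoxy group. The alcohol is butanol in both members, with C3 as its carbinol carbon, bonded to H3 and to O1, and with H1 on O1. The carbonyl partner in each is a two-carbon aldehyde, with C2 as its carbonyl carbon and O8 as its carbonyl oxygen. In both members two bonds form, H3-C2 and H1-O8, and two break, H3-C3 and O1-H1. C3-O1 rises to a double bond, and C2-O8 drops to a single bond. The changed group stands on neither C2 nor O8. Each group is bonded through an oxygen atom to the methylene carbon next to C2, and that methylene carbon takes part in none of the bond changes as drawn. In the methoxycarbonyloxy member this oxygen carries a carbonyl carbon that bears a methoxy group; in the ethoxy member it carries an ethyl group. Both members give butanal, which contains C3 and O1. The second product is a primary alcohol: the methoxycarbonyloxy member yields the methyl carbonate of ethylene glycol, and the ethoxy member yields the monoethyl ether of ethylene glycol.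

The kind of energy and the level stay the same throughout: electronic energy, at B3LYP-D3(BJ)/def2-SVP; a barrier means, for both members, the height above the separated molecules; both media use one set of geometries, optimised in the gas phase; two barriers that lie 1.0 kcal/mol or less apart count as too close to call.

In the gas phase the calculation gives 15.8 kcal/mol for the methoxycarbonyloxy member and 15.9 kcal/mol for the ethoxy member: the two lie 0.1 kcal/mol apart, too close to call.

In a conductor-like polarizable continuum model of acetonitrile one finds a barrier of 19.3 kcal/mol for the methoxycarbonyloxy member and of 18.2 kcal/mol for the ethoxy member: the ethoxy member has the lower barrier, by 1.1 kcal/mol.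

Set against the gas phase, the conductor-like model of acetonitrile moves the methoxycarbonyloxy member's barrier by +3.5 kcal/mol and the ethoxy member's by +2.3 kcal/mol; the gap, the ethoxy member's barrier less the methoxycarbonyloxy member's, goes from +0.1 kcal/mol to -1.1 kcal/mol: a move of 1.2 kcal/mol.

Across 271 counted pairs of 267 reactions in this class, 2.4 kcal/mol is the median size of a barrier's move and 0.4 kcal/mol that of a gap's; eight of ten gaps move by 0.9 kcal/mol or less; the order that is called in the gas phase, in 163 pairs, stands in the conductor-like model of acetonitrile in 133, is turned round in none and is too close to call in 30; this pair is among those counted.

As for a further pair of this class, the gap in the gas phase carries over to the conductor-like model of acetonitrile as it is, within 0.9 kcal/mol in eight cases of ten; a barrier by itself moves by 2.4 kcal/mol in the median, at least twice as far as a gap (0.4 kcal/mol); these numbers are on the change of medium alone, not on how true the continuum model is.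

This pair's own move of the gap, 1.2 kcal/mol, lies beyond the 0.9 kcal/mol that covers eight cases of ten; in the gas phase the two are too close to call; in the conductor-like model of acetonitrile the ethoxy member has the lower barrier.

How often such an estimate holds was counted on some computed cases of the class; for further cases it may hold less often.

Outside that comparison, on the same geometries, the more reliable ωB97M-V/def2-TZVP gives gas-phase barriers of 24.7 kcal/mol for the methoxycarbonyloxy member and 25.5 kcal/mol for the ethoxy member.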